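In `O=C1CC[N+:9](=[CH2:7])[N-:1]1.COC(=O)[CH:8]=[CH2:5]>>COC(=O)[C@H:8]1[N:1]2C(=O)CC[N:9]2[CH2:7][CH2:5]1`, which bonds have to be made and broken, and between which labelled atoms?

As drawn, from left to right, this step is a 1,3-dipolar cycloaddition of an azomethine imine to an alkene.

The bonds to be made are C7-C5 and N1-C8. On the left, C7-N9 is a double bond that drops to a single bond, and C5-C8 is a double bond that drops to a single bond. The azomethine imine is built on a five-membered ring of two adjacent nitrogens, a carbonyl carbon and two methylene carbons. N9 carries the formal positive charge and is double-bonded to the exocyclic methylene C7; N1 carries the formal negative charge and is bonded to N9 and to the carbonyl carbon. The alkene is the methyl ester of acrylic acid: C5 is its methylene end, and C8 bears one hydrogen and the methoxycarbonyl group. The product is neutral at both nitrogens and has two five-membered rings fused along the nitrogen-nitrogen bond. Its new ring runs N1, C8, C5, C7, N9, with C7 and C5 as adjacent methylene carbons. N9 has three single bonds, to N1, C7 and a ring methylene carbon. C8 is a stereocentre, drawn in one configuration, holding N1, C5, the methoxycarbonyl group and its hydrogen.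

Both levels are run on one set of geometries, from B3LYP-D3(BJ)/def2-SVP; a reaction energy is the difference between the separate, relaxed molecules of the two sides; electronic energies in the gas phase are used throughout. This step's reaction energy is -40.7 kcal/mol at M06-2X/def2-TZVP and -43.9 kcal/mol at ωB97M-V/def2-TZVP; that is a shift of -3.2 kcal/mol. For this class (238 counted steps), the shift has its median at -2.9 kcal/mol; -3.4 kcal/mol to -2.3 kcal/mol holds eight of ten; this step is among those counted and lies inside that span. On a further step of the class, the class's rule gives that step's reaction energy at ωB97M-V/def2-TZVP as the one at M06-2X/def2-TZVP less 2.9 kcal/mol, usually to within 0.6 kcal/mol, that span's farthest reach from its median; that margin is on the change of level alone. For this step the rule yields -40.7 kcal/mol less 2.9 kcal/mol, that is -43.6 kcal/mol; at ωB97M-V/def2-TZVP the calculation gives -43.9 kcal/mol, a gap of 0.3 kcal/mol, inside the margin.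

How often such an estimate holds was counted on some computed cases of the class; for further cases it may hold less often.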